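`C[CH:9]=[CH2:8].C[C:7](=[C:3]=O)[CH3:6]`

Six atoms make the ring in which everything changes at the saddle point: C3, C8, C9, H6, C6 and C7. Go round it once. The two starting molecules are `C[CH:9]=[CH2:8]` and `C[C:7](=[C:3]=O)[CH3:6]`, and the product is `C[C:7]([C:3](=O)[CH2:8][CH2:9]C)=[CH2:6]`.

C3 is the carbon of the second molecule that carries the oxygen, and C8 is the methylene end of the alkene. C3-C8 forms. H6 sits on C6, one of the methyl carbons attached to C7. C6-H6 breaks and H6-C9 forms, which puts the hydrogen on the inner alkene carbon. The remaining three ring bonds only shift their order. C9-C8 drops to a single bond. C7-C3 drops to a single bond. C6-C7 rises to a double bond. The carbon-oxygen double bond at C3 is drawn the same on both sides. Count for later: two bonds form, one breaks, three change order, all in the same step.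

The saddle point and the minima on both sides were optimised at B3LYP-D3(BJ)/def2-SVP; the other levels are single points on those geometries.

Questions to myself. How high is the barrier at the geometry's own level? What does going to each of the other levels do to that number, and by how much?

Convention for these notes: unless something else is named, an energy here is an electronic energy at B3LYP-D3(BJ)/def2-SVP in the gas phase, and a barrier is counted from the separated molecules.

Shifts come ahead of the barriers themselves. Set against B3LYP-D3(BJ)/def2-SVP, M06-2X/def2-TZVP//B3LYP-D3(BJ)/def2-SVP raises the barrier, counted from the separated molecules, by 7.8 kcal/mol, both in electronic energy in the gas phase. Set against B3LYP-D3(BJ)/def2-SVP, ωB97M-V/def2-TZVP//B3LYP-D3(BJ)/def2-SVP raises the barrier, counted from the separated molecules, by 8.3 kcal/mol, both in electronic energy in the gas phase.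

Now the barriers, same order of levels: the barrier in electronic energy above the separated molecules in the gas phase, always with the saddle point and the minima on both sides as optimised at B3LYP-D3(BJ)/def2-SVP, comes to 30.1 kcal/mol at B3LYP-D3(BJ)/def2-SVP, 37.9 kcal/mol at M06-2X/def2-TZVP and 38.4 kcal/mol at ωB97M-V/def2-TZVP.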